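`C=C/[CH:5]=[N+:1](\C)[CH2-:8].C[Se][CH:4]=[CH2:7]>>C=C[C@@H:5]1[N:1](C)[CH2:8][C@@H:4]([Se]C)[CH2:7]1`

`C=C/[CH:5]=[N+:1](\C)[CH2-:8].CO[CH:4]=[CH2:7]>>C=C[C@H:5]1[N:1](C)[CH2:8][C@H:4](OC)[CH2:7]1`

One class holds both reactions shown: taken from left to right as drawn, either one is a 1,3-dipolar cycloaddition of an azomethine ylide to an alkene.

One group is changed between the two drawings: the methylseleno member has a methylseleno group on C4, and the methoxy member has a methoxy group on that carbon. On the left-hand side of each reaction stand two molecules. One is the same in both members, the azomethine ylide: N1 carries a methyl group and a positive charge, C5 is double-bonded to N1 and bears a vinyl group, and C8 is a methylene end with the negative charge. The other is the alkene, with C4 double-bonded to the terminal carbon C7. On the right-hand side stands one molecule, a five-membered ring running N1, C8, C4, C7, C5 and back to N1, with no formal charges. Two bonds form, C5-C7 and C8-C4. The C5-N1 double bond drops to a single bond, and the C7-C4 double bond drops to a single bond. On the left-hand side the changed group sits on C4, an alkene carbon and one of the atoms whose bonds change. On the right-hand side it sits on that same atom, now a ring carbon bonded to C7 and C8.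

Right-hand side less left-hand side, taken between the separate, relaxed molecules of the two sides: that is either member's reaction energy; what is compared throughout is the electronic reaction energy in the gas phase; reaction energies are ranked with their signs, the more negative being the lower, and not ranked at 1.0 kcal/mol or less apart; reactants and products keep the structures optimised at B3LYP-D3(BJ)/def2-SVP, at whichever level their energy is computed.

At B3LYP-D3(BJ)/def2-SVP, -60.0 kcal/mol is computed as the reaction energy of the methylseleno member, -56.6 kcal/mol as that of the methoxy member; the two differ by 3.4 kcal/mol, with the methylseleno member the lower.

For the reaction energy at ωB97M-V/def2-TZVP the calculation returns -69.4 kcal/mol for the methylseleno member and -66.1 kcal/mol for the methoxy member, so that the methylseleno member lies 3.3 kcal/mol lower.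

The difference, the methoxy member's reaction energy less the methylseleno member's, is what a formal exchange would cost or give: the methoxy member's reaction forwards together with the methylseleno member's backwards.

On going from B3LYP-D3(BJ)/def2-SVP to ωB97M-V/def2-TZVP the reaction energy of the methylseleno member shifts by -9.4 kcal/mol, the one of the methoxy member by -9.5 kcal/mol; with its sign, the difference is +3.4 kcal/mol before and +3.3 kcal/mol after the change, 0.1 kcal/mol apart.

In this class, where 603 pairs of 487 reactions are counted, 0.8 kcal/mol is the median size of a difference's change, 6.5 kcal/mol that of a reaction energy's shift; in eight pairs out of ten the change is 1.4 kcal/mol or less; for the 488 pairs that can be ranked at B3LYP-D3(BJ)/def2-SVP, the ranking at ωB97M-V/def2-TZVP is the same in 442, reversed in 2 and too close to call in 44; the pairs counted for the class include this pair.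

If a pair is a new one of this class, no correction is applied: the difference at B3LYP-D3(BJ)/def2-SVP is taken over at ωB97M-V/def2-TZVP, and eight times out of ten that misses by 1.4 kcal/mol or less; of the 488 ranked pairs the ranking survives in 442; a difference changes by 0.8 kcal/mol in the median, a reaction energy on its own shifts by 6.5 kcal/mol: at least twice as much; the 1.4 kcal/mol reflects how the differences scatter, not how accurate either level is.

In this pair the difference changes by 0.1 kcal/mol, within the rule's 1.4 kcal/mol; and the methylseleno member keeps the lower reaction energy from B3LYP-D3(BJ)/def2-SVP to ωB97M-V/def2-TZVP.

How often such an estimate holds was counted on some computed cases of the class; for further cases it may hold less often.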